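For the step `c1(/C=C/[c:4]2[cH:1][c:3](c(c(OC)c2)OCc2ccccc2)OC)ccc(OC)cc1.[CH3:6]>>[CH3:6][C@@H:1]1[C:3](C(=C(C=[C:4]1/C=C/c1ccc(cc1)OC)OC)OCc1ccccc1)OC`, how high does the barrier lie, and how long is C1-C6 at the transition state?

The forecaster could see the structures and the bonds that change, but no number of the calculation. The substrate has two benzene rings joined by an alkene. The ring that meets the methyl radical bears two methoxy groups and a benzyloxy group. In that ring C1 bears a hydrogen, C3 a methoxy group and C4 the alkene chain, and C1 is bonded to both C3 and C4. The one bond drawn as forming is C1-C6.

The drawing shows an addition of a small carbon radical to a carbon of a six-membered aromatic ring.

The forecaster reasoned that C1 would turn from planar to tetrahedral and that the ring would lose its aromatic stabilisation. It reasoned that the unpaired electron in the adduct would reach C3 and C4, and that from C4 it would spread through the alkene into the far ring. The forecaster expected that spread to be the main stabilising effect and the methoxy group on C3 to add a smaller one. The forecaster thought the ring would give the methyl radical no strong polar assistance. It concluded that the enthalpic barrier should lie below that of plain benzene. The forecaster argued that joining two species into one should then add a large entropy cost to the free energy barrier. It expected an early transition state for the addition of so reactive an alkyl radical. The forecaster concluded that the forming bond should be long there.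

Numbers mean gas-phase free energy (298 K and 1 atm, low modes treated after Grimme), counted from the separated molecules. The neural network potential OrbMol v2 yielded both geometries and energies.

The step has a barrier of 16.5 kcal/mol. The blind guess of 15.0 kcal/mol for the barrier ended up 1.5 kcal/mol too low. The step also has a reaction energy that comes to -9.4 kcal/mol between the separated, relaxed molecules of the two sides. The path was followed from one starting conformer.

Now the geometry, beginning with the two ring bonds at the attacked carbon. One of them appears as C1-C3 at 1.39 Å at the reactant end, C1-C3 at 1.41 Å in the transition state and C1-C3 at 1.50 Å at the product end. The other appears as C4-C1 at 1.39 Å at the path's reactant end, C4-C1 at 1.41 Å at the saddle and C4-C1 at 1.51 Å at the product end of the path.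

The remaining question is the distance between the ring carbon and the methyl carbon. The optimised structures have C1-C6 at 1.55 Å at the path's end and C1-C6 at 2.24 Å at the transition state. The guess of 2.31 Å for C1-C6 turned out 0.07 Å too long. The potential approximates ωB97M-V with def2-TZVPD. A shift fitted to DFT on steps of this kind raised the energy of the separated reactants by four tenths of a kcal/mol.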